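`C1CCN([CH2:5]/[CH:8]=[CH:3]\[CH:4]=[CH2:6])C1`

The step makes one bond, H5-C6, and breaks one, H5-C5. In `C1CCN([CH2:5]/[CH:8]=[CH:3]\[CH:4]=[CH2:6])C1` the carbon C5 is a methylene group bonded to the nitrogen of a five-membered saturated ring, and it carries H5. From C5 the chain runs through C8, C3 and C4 to the terminal methylene carbon C6. As drawn, C8-C3 and C4-C6 are double bonds, while C5-C8 and C3-C4 are single. When H5 passes from one end of this five-carbon chain to the other, the pattern is shifted by one position. C5-C8 rises to a double bond and C3-C4 rises to a double bond. C8-C3 drops to a single bond and C4-C6 drops to a single bond. The product `C1CCN(/[CH:5]=[CH:8]\[CH:3]=[CH:4]/[CH3:6])C1` therefore has a methyl group at C6 and a diene that begins at the carbon attached to nitrogen. The whole change is written as `C1CCN([CH2:5]/[CH:8]=[CH:3]\[CH:4]=[CH2:6])C1>>C1CCN(/[CH:5]=[CH:8]\[CH:3]=[CH:4]/[CH3:6])C1`. No atom carries a formal charge on either side.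

How high is the saddle point of this hydrogen transfer, and how does the product lie relative to the reactant? A convention is needed for the energies: what follows is electronic energy at B3LYP-D3(BJ)/def2-SVP in the gas phase wherever nothing else is named, with each barrier counted from the reactant at its lowest located minimum. For the geometry's own level the calculation finds a 31.6 kcal/mol barrier in electronic energy above the reactant at its lowest located minimum at B3LYP-D3(BJ)/def2-SVP in the gas phase. The two sides are separated by a reaction energy of -9.9 kcal/mol in electronic energy between the separate, relaxed molecules of the two sides at B3LYP-D3(BJ)/def2-SVP in the gas phase.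

What do single points at other levels give for the same quantities? The series begins with a 36.3 kcal/mol barrier in electronic energy above the reactant at its lowest located minimum at M06-2X/6-31G(d)//B3LYP-D3(BJ)/def2-SVP in the gas phase. As for the shift, set against B3LYP-D3(BJ)/def2-SVP, M06-2X/6-31G(d)//B3LYP-D3(BJ)/def2-SVP raises the barrier, counted from the reactant at its lowest located minimum, by 4.7 kcal/mol, both in electronic energy in the gas phase. Beside this barrier stands a reaction energy of -6.9 kcal/mol in electronic energy between the separate, relaxed molecules of the two sides at M06-2X/6-31G(d)//B3LYP-D3(BJ)/def2-SVP in the gas phase. Next comes a 37.5 kcal/mol barrier in electronic energy above the reactant at its lowest located minimum at M06-2X/def2-TZVP//B3LYP-D3(BJ)/def2-SVP in the gas phase. Set against B3LYP-D3(BJ)/def2-SVP, M06-2X/def2-TZVP//B3LYP-D3(BJ)/def2-SVP raises the barrier, counted from the reactant at its lowest located minimum, by 5.9 kcal/mol, both in electronic energy in the gas phase. The two sides then differ by a reaction energy of -7.0 kcal/mol in electronic energy between the separate, relaxed molecules of the two sides at M06-2X/def2-TZVP//B3LYP-D3(BJ)/def2-SVP in the gas phase. Two further levels share one functional name. Set against B3LYP-D3(BJ)/def2-SVP, ωB97X-D/6-311+G(d,p)//B3LYP-D3(BJ)/def2-SVP raises the barrier, counted from the reactant at its lowest located minimum, by 5.3 kcal/mol, both in electronic energy in the gas phase. Set against B3LYP-D3(BJ)/def2-SVP, ωB97X-D/def2-TZVP//B3LYP-D3(BJ)/def2-SVP raises the barrier, counted from the reactant at its lowest located minimum, by 5.7 kcal/mol, both in electronic energy in the gas phase. The remaining single point yields a 37.9 kcal/mol barrier in electronic energy above the reactant at its lowest located minimum at ωB97M-V/def2-TZVP//B3LYP-D3(BJ)/def2-SVP in the gas phase. It comes with a reaction energy of -5.7 kcal/mol in electronic energy between the separate, relaxed molecules of the two sides at ωB97M-V/def2-TZVP//B3LYP-D3(BJ)/def2-SVP in the gas phase. Set against B3LYP-D3(BJ)/def2-SVP, ωB97M-V/def2-TZVP//B3LYP-D3(BJ)/def2-SVP raises the barrier, counted from the reactant at its lowest located minimum, by 6.3 kcal/mol, both in electronic energy in the gas phase.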